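Look at the carbon that does the work. In `COC(=O)[CH2:7][Br:8]` C7 is a methylene carbon that carries Br8 on one side and the carbonyl carbon of a methyl ester on the other. The other partner is a bare anion, `[Cl-:1]`. The products are `COC(=O)[CH2:7][Cl:1]` and `[Br-:8]`. Cl1-C7 forms and C7-Br8 breaks, and nothing else in the drawing changes.

The forecaster reasoned that the neighbouring carbonyl group could spread out the extra electron density at C7 in the transition state. It reasoned that this should make the displacement easier than on a plain alkyl bromide. The attack was expected to meet no hindrance at a primary carbon. The forecaster thought that chloride would stay a good nucleophile in a polar medium of this type, and that bromide should leave readily. For the energy of the reaction, the forecaster argued that the new bond to chlorine should be the stronger one, but that trading a well solvated chloride for a poorly solvated bromide should cost energy. It reasoned that the two effects would mostly cancel.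

Before any energy, the convention: barriers are counted from the separated molecules; the geometries were optimised in that medium too; unless something else is named they are given in electronic energy, in a conductor-like polarizable continuum model of acetonitrile, at ωB97M-V/def2-TZVP//B3LYP-D3(BJ)/ma-def2-SVP (with p functions on hydrogen). For this saddle point the calculation gives a barrier of 13.3 kcal/mol in electronic energy above the separated molecules at ωB97M-V/def2-TZVP//B3LYP-D3(BJ)/ma-def2-SVP (with p functions on hydrogen) in a conductor-like polarizable continuum model of acetonitrile. The blind forecast of 12.0 kcal/mol for the barrier in electronic energy above the separated molecules at ωB97M-V/def2-TZVP//B3LYP-D3(BJ)/ma-def2-SVP (with p functions on hydrogen) in a conductor-like polarizable continuum model of acetonitrile came out 1.3 kcal/mol too low, which counts as a hit. The two sides of the equation are separated by a reaction energy of -6.5 kcal/mol in electronic energy between the separate, relaxed molecules of the two sides at ωB97M-V/def2-TZVP//B3LYP-D3(BJ)/ma-def2-SVP (with p functions on hydrogen) in a conductor-like polarizable continuum model of acetonitrile. On that quantity, the blind forecast of -3.0 kcal/mol for the reaction energy in electronic energy between the separate, relaxed molecules of the two sides at ωB97M-V/def2-TZVP//B3LYP-D3(BJ)/ma-def2-SVP (with p functions on hydrogen) in a conductor-like polarizable continuum model of acetonitrile came out 3.5 kcal/mol too high.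

That was bare electronic energy, and the same saddle point can be quoted in other kinds. Zero-point energy is the vibrational energy that a molecule keeps even in its lowest vibrational state. Once it is included, going from electronic energy to electronic energy with zero-point energy at B3LYP-D3(BJ)/ma-def2-SVP (with p functions on hydrogen) in a conductor-like polarizable continuum model of acetonitrile moves the barrier, counted from the separated molecules, by 0.1 kcal/mol, which counts as about the same. Going from electronic energy to enthalpy at B3LYP-D3(BJ)/ma-def2-SVP (with p functions on hydrogen) in a conductor-like polarizable continuum model of acetonitrile moves the barrier, counted from the separated molecules, by 0.5 kcal/mol, which counts as about the same. The free energy is another matter: going from electronic energy to free energy (harmonic, 1 atm) at B3LYP-D3(BJ)/ma-def2-SVP (with p functions on hydrogen) in a conductor-like polarizable continuum model of acetonitrile raises the barrier, counted from the separated molecules, by 7.8 kcal/mol. With the soft vibrations handled differently, going from electronic energy to free energy (low modes after Grimme, 1 atm) at B3LYP-D3(BJ)/ma-def2-SVP (with p functions on hydrogen) in a conductor-like polarizable continuum model of acetonitrile raises the barrier, counted from the separated molecules, by 7.6 kcal/mol. Changing the standard state as well leaves a barrier of 19.2 kcal/mol in free energy (harmonic, 1 M) above the separated molecules at ωB97M-V/def2-TZVP//B3LYP-D3(BJ)/ma-def2-SVP (with p functions on hydrogen) in a conductor-like polarizable continuum model of acetonitrile.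

The remaining choice is the starting point of the count. Anion and ester can form a complex before anything happens at C7, and from there the climb comes out as a barrier of 16.6 kcal/mol in electronic energy above the complex of the two partners at ωB97M-V/def2-TZVP//B3LYP-D3(BJ)/ma-def2-SVP (with p functions on hydrogen) in a conductor-like polarizable continuum model of acetonitrile. For the free energy from the same starting point one finds a barrier of 18.0 kcal/mol in free energy (harmonic, 1 M) above the complex of the two partners at ωB97M-V/def2-TZVP//B3LYP-D3(BJ)/ma-def2-SVP (with p functions on hydrogen) in a conductor-like polarizable continuum model of acetonitrile.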